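`CS[C:9]1(SC)[N:3]=[N:8][C:1](C)(C)[O:6]1`

Start with the drawing. The ring is five-membered: C9, N3, N8, C1 and O6. C9 carries two methylthio groups and stands between O6 and N3. C1 carries two methyl groups and stands between O6 and N8. Each ring nitrogen has one carbon neighbour, and the two nitrogens are joined to each other by a double bond.

The reaction as drawn: `CS[C:9]1(SC)[N:3]=[N:8][C:1](C)(C)[O:6]1>>CS[C:9](SC)=[O+:6][C-:1](C)C.[N:3]#[N:8]`. As drawn, from left to right, this step is a loss of dinitrogen from a 2,5-dihydro-1,3,4-oxadiazole to a short-lived carbonyl ylide.

Reading across the arrow, C9-N3 breaks and N8-C1 breaks, so two bonds go and the two nitrogen atoms leave as dinitrogen, drawn with a triple bond. In the remaining open chain, C9-O6 goes from a single to a double bond, and O6 is drawn with a positive charge and C1 with a negative charge. Both methylthio groups stay on C9, and both methyl groups stay on C1.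

How high is the saddle point for this step? And how much does the answer depend on the level? These are the two open questions for these notes. The saddle point and the minima on both sides were optimised at B3LYP-D3(BJ)/def2-SVP in gas phase, and every other level here is a single point on those geometries. What follows is electronic energy at B3LYP-D3(BJ)/def2-SVP in the gas phase wherever nothing else is named, with each barrier counted from the reactant at its lowest located minimum.

Shifts come before barriers. Start with B3LYP/def2-SVP, which keeps the basis set of the geometry's own level. In electronic energy in the gas phase, the change from B3LYP-D3(BJ)/def2-SVP to B3LYP/def2-SVP//B3LYP-D3(BJ)/def2-SVP moves the barrier, counted from the reactant at its lowest located minimum, by 0.8 kcal/mol, which counts as about the same. Then comes ωB97X-D/6-311+G(d,p), a different functional with a different basis set. In electronic energy in the gas phase, the change from B3LYP-D3(BJ)/def2-SVP to ωB97X-D/6-311+G(d,p)//B3LYP-D3(BJ)/def2-SVP raises the barrier, counted from the reactant at its lowest located minimum, by 8.7 kcal/mol.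

With the shifts noted, what are the barriers themselves? With the saddle point and the minima on both sides kept as optimised at B3LYP-D3(BJ)/def2-SVP, the barrier in electronic energy above the reactant at its lowest located minimum in the gas phase comes to 24.6 kcal/mol at B3LYP-D3(BJ)/def2-SVP, 25.4 kcal/mol at B3LYP/def2-SVP and 33.3 kcal/mol at ωB97X-D/6-311+G(d,p).

And the two sides of the arrow, the ring against the ylide plus dinitrogen? The calculation has a reaction energy in electronic energy between the separate, relaxed molecules of the two sides at B3LYP-D3(BJ)/def2-SVP in the gas phase that comes to 24.3 kcal/mol. Beside it goes a reaction energy in electronic energy between the separate, relaxed molecules of the two sides at B3LYP/def2-SVP//B3LYP-D3(BJ)/def2-SVP in the gas phase that comes to 18.4 kcal/mol. The final entry for these notes is a reaction energy in electronic energy between the separate, relaxed molecules of the two sides at ωB97X-D/6-311+G(d,p)//B3LYP-D3(BJ)/def2-SVP in the gas phase that comes to 29.6 kcal/mol.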